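`CC[n:6]1[n:4][c:9](CC(C)C)[o:1][c:8]1=O`

I start with what is drawn. The ring has five atoms. An ethyl group sits on N6. An isobutyl group sits on C9. C8 carries a carbonyl oxygen. O1 bridges C9 and C8, and N4 joins N6 to C9. Now the whole step: `CC[n:6]1[n:4][c:9](CC(C)C)[o:1][c:8]1=O>>CC[N-:6][N+:4]#[C:9]CC(C)C.O=[C:8]=[O:1]`. The step drawn here, read from left to right, is a loss of carbon dioxide from a 1,3,4-oxadiazol-2(3H)-one to a nitrile imine. Two bonds break, C9-O1 and N6-C8. C8 and O1 leave with the carbonyl oxygen as carbon dioxide. N4 ends triply bonded to C9. N6 ends with the negative charge, and N4 carries the positive one.

What should happen, going by the structures alone? The forecaster reasoned that N6-C8 would be an amide-type bond. It reasoned that the lone pair of N6 would stiffen that bond through the carbonyl. The forecaster judged C9-O1 to be a weaker ether-like bond. C9-O1 should therefore lengthen first and much further. N6-C8 should break only after the transition state. That would make a path in two stages, with ring opening at O1 and then release of carbon dioxide. The forecaster judged the step to be strongly uphill. A stable ring would be traded for a high-energy dipole plus carbon dioxide. Such a step should have a late transition state. The forecaster guessed a value for the barrier too.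

Now I walk the path. One point at a time. Unless something else is named, an energy here is an electronic energy at B3LYP-D3(BJ)/def2-SVP in the gas phase and a barrier is counted from the minimum at the reactant end of the path. By bond order is meant the Wiberg bond order in the IAO basis, by charge the IAO charge.

I check C9-O1 and N6-C8. 1% of the way along the stretch of the path in which the bonds change, the electronic energy at B3LYP-D3(BJ)/def2-SVP in the gas phase lies 10.0 kcal/mol above the minimum at the reactant end of the path; C9-O1 measures 1.49 Å (bond order 0.97), N6-C8 measures 1.38 Å (1.12).

I check C9-O1 and N6-C8 again. 50% of the way along that stretch, the energy lies at 52.5 kcal/mol; C9-O1 measures 2.47 Å (bond order 0.12), N6-C8 measures 1.63 Å (0.66). The point at 50% of that stretch is not the path's end: its energy stands 9.8 kcal/mol above the minimum at the product end of the path. The calculation gives a reaction energy of 42.7 kcal/mol in electronic energy between the minima at the two ends of the path at B3LYP-D3(BJ)/def2-SVP in the gas phase.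

How high is the climb? The climb comes out as a barrier of 57.8 kcal/mol in electronic energy above the minimum at the reactant end of the path at ωB97M-V/def2-TZVP//B3LYP-D3(BJ)/def2-SVP in the gas phase. Beside it stands a barrier of 52.5 kcal/mol in electronic energy above the minimum at the reactant end of the path at B3LYP-D3(BJ)/def2-SVP in the gas phase. The blind forecast of 42.0 kcal/mol for the barrier in electronic energy above the minimum at the reactant end of the path at B3LYP-D3(BJ)/def2-SVP in the gas phase turned out 10.5 kcal/mol too low.

Where does the transition state lie? The transition state is reached at 52% of the stretch of the path in which the bonds change. The blind forecast that the transition state would be late holds: judged by how far the bond changes have come at the transition state, 69% on average (under 40% early, over 60% late), the transition state is late; the per cent of the stretch says where it lies on the way, which is another measure.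

Do C9-O1 and N6-C8 change together or one after the other? C9-O1 has made half of its change by 25% of the stretch of the path in which the bonds change. N6-C8 has made half of its change by 56% of that stretch. The blind forecast that C9-O1 would change before N6-C8 along the path holds: along the path C9-O1 changes before N6-C8. At the transition state, C9-O1 is further along than N6-C8.

And the shape of the whole path? The blind forecast that the path would run in two stages does not hold: along the path the bonds change in one stage.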